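We put the step on the board: `[Pd+:5]<-1<-2(<-[CH:4](C(=O)OC)=[CH2:3]2)([c:2]2cc(COc3ccc(cc3Cl)-c3oc(CC)nn3)ccc2)<-[P:6](C(C)C)(C(C)C)CC[P:1]1(C(C)C)C(C)C>>[Pd+:5]<-12<-3(<-[c:2]4([CH2:3][C@@H:4]2C(=O)OC)[cH]1ccc(c4)COc1c(cc(cc1)-c1nnc(CC)o1)Cl)<-[P:1](C(C)C)(C(C)C)CC[P:6]3(C(C)C)C(C)C`. We begin at the ethyl group on the oxadiazole ring, pass to the benzene ring that carries chlorine, cross the ether oxygen and its methylene, and arrive at the aryl ring whose carbon C2 sits on Pd5. The step is the shift of an aryl carbon from cationic palladium to a bound alkene. On the same metal sits methyl acrylate, held side-on through C4, which carries the ester, and through the terminal C3. Geometries and energies rest on OrbMol v2 (a neural network potential). Who else shares the metal with these two carbon partners? At the start Pd5 bears bis(diisopropylphosphino)ethane. The system carries one positive charge in all, and no counterion was included. Which contacts change as we go from one end of the step to the other? In the drawing C2-C3 forms while Pd5-C3 breaks, Pd5-C2 loosens, C4-C3 drops from a double to a single bond and Pd5-C4 becomes a σ bond. The drawing leaves us with questions. Which atoms sit opposite which on Pd5? On Pd5, C2 lies opposite P1 at the start and C4 opposite P6 at the end; forms with the ligands rearranged were left out. Does the alkene have to turn before the aryl carbon can reach it? At the start the alkene already lies near the plane of the other ligands, and the cost of turning it from an upright form is not counted. Does the aryl ring leave the metal altogether? The ring that moved stays on Pd5 at the end, side-on through C2 and its neighbour. How does the new bond come together, and what happens to the alkene carbons meanwhile? C2-C3 is 2.63 Å in the starting form, 2.06 Å at the top of the barrier and 1.51 Å in the final form. In the starting form C4-C3 is 1.36 Å, at the top of the barrier 1.42 Å, in the final form 1.52 Å. What does the metal do with its carbons along the way? Pd5-C2 is 2.06 Å in the starting form and 2.14 Å at the top of the barrier. At the top of the barrier Pd5-C3 comes to 2.31 Å; it is 2.34 Å in the starting form and 2.76 Å in the final form. Pd5-C4 goes from 2.14 Å at the top of the barrier to 2.10 Å in the final form. How do the two phosphorus atoms respond? Pd5-P1 is 2.38 Å in the starting form, 2.31 Å at the top of the barrier and 2.26 Å in the final form. Pd5-P6 is 2.29 Å in the starting form, 2.32 Å at the top of the barrier and 2.40 Å in the final form. We turn to the energies. OrbMol v2 imitates ωB97M-V/def2-TZVPD; a small network taught at this level on like steps corrected its electronic energies. How much does the step cost, and how much does it give back? Values are gas-phase electronic energy, counted from the starting minimum. We find a climb of 5.9 kcal/mol to the saddle point. The barrier comes from one starting conformer. The second minimum sits 20.4 kcal/mol below the first, and we count 26.3 kcal/mol for the reverse step.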